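Start with the groups on the atoms that react, in the reaction as drawn: `[CH3:5][OH:6].C[C:3](C)=[N:1]c1ccncc1>>[CH2:5]=[O:6].C[CH:3](C)[NH:1]c1ccncc1`. As drawn, from left to right, this step is an uncatalysed transfer of two hydrogens from an alcohol to an imine. What do you see on the alcohol, `[CH3:5][OH:6]`, which is methanol? Its carbon, C5, carries three hydrogens and the oxygen O6, and O6 carries one hydrogen, H6. One of the three hydrogens on C5 moves, and is called H5 here; the other two stay on C5 on the right-hand side. Now the imine, `C[C:3](C)=[N:1]c1ccncc1`. Its carbon, C3, carries two methyl groups and a double bond to N1, and it has no hydrogen. And N1? It also has no hydrogen, and its other bond goes to a pyridine ring. That ring has six atoms, one of them a ring nitrogen, and N1 is attached at the ring carbon para to that ring nitrogen. Which bonds change? You can read them off the labels. H5 passes from carbon to carbon: H5-C5 breaks and H5-C3 forms. H6 passes from oxygen to nitrogen: O6-H6 breaks and H6-N1 forms. That makes two bonds formed and two broken. Two further bonds change their order: C5-O6 rises to a double bond, and C3-N1 drops to a single bond. What is new on the right? You have formaldehyde, `[CH2:5]=[O:6]`, with its carbon-oxygen double bond, and the amine, `C[CH:3](C)[NH:1]c1ccncc1`, in which C3 now bears the former H5 and N1 now bears the former H6. The geometries come from B3LYP-D3(BJ)/def2-SVP; the barriers, electronic energies in the gas phase, count from the separated molecules. The barrier of this step: 19.8 kcal/mol at B3LYP-D3(BJ)/def2-SVP; 31.5 kcal/mol at ωB97M-V/def2-TZVP; the move, +11.7 kcal/mol. Its class, 76 steps computed alike, has a median of +10.8 kcal/mol for that change, with eight of ten from +10.2 kcal/mol to +12.0 kcal/mol: this step lies inside that span. In eight of ten or more of these steps the class's median, added to the barrier at B3LYP-D3(BJ)/def2-SVP, gave the barrier at ωB97M-V/def2-TZVP to within 1.2 kcal/mol: on a next step of the class computed alike allow for that much. This step's own sum, 30.6 kcal/mol, misses its barrier at ωB97M-V/def2-TZVP by 0.9 kcal/mol: within the allowance; without the median added the miss is 11.7 kcal/mol; this step is one of the 76 steps counted.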